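In `C/[N:2]=[C:6](\c1cc(F)cc(F)c1)[O:8][c:5]1ccccc1>>C[N:2]([C:6](c1cc(F)cc(F)c1)=[O:8])[c:5]1ccccc1`, N2 carries a methyl group and is drawn with a double bond to C6. C6 holds, beside N2, the oxygen O8 and an aryl ring with two fluorine atoms, each meta to the ring carbon joined to C6. On its other side O8 is joined to C5, a carbon of a phenyl ring that bears no substituent, and the two ring neighbours of C5 each carry hydrogen. N2 bears no hydrogen. The reacting atoms make up the chain N2, C6, O8, C5, with N2 and C5 at its two ends. The reactant is an imidate with a methyl group on nitrogen and a phenyl group on oxygen. It is a neutral molecule with no formal charge on any atom, and the product is an isomer of it. In the reaction the phenyl ring moves from oxygen to nitrogen within the one molecule: C5-N2 forms and C5-O8 breaks. C6-N2 drops to a single bond, and O8-C6 rises to a double bond. The product is a tertiary amide, in which N2 now bears the phenyl ring through C5 and O8 is a carbonyl oxygen on C6. This reaction's class has a card (the numbers of one class's reactions, counted together), which rests on 36 reactions of our own computing; each is, as drawn, a Chapman rearrangement; these reactions all start from an aryl or pyridin-2-yl N-methylimidate, a phenyl acetimidate with an aryl or furyl group on nitrogen, or phenyl N-(3-methoxyphenyl)formimidate, with a second aromatic ring on the imidoyl carbon, on the ring that shifts or on nitrogen. Measured from the minimum at the reactant end of the path, every barrier here is an electronic energy at ωB97M-V/def2-TZVP//B3LYP-D3(BJ)/def2-SVP in the gas phase. Eight of ten barriers of the card lie between 39.4 kcal/mol and 44.5 kcal/mol; the median is 41.0 kcal/mol. Tried on its own members, each left out in turn, the median of the others misses the calculated barrier by 1.8 kcal/mol on the mean; 53% of these estimates lie within two kcal/mol. The other members' median gives this reaction 40.8 kcal/mol. For this reaction the calculation gives a barrier of 41.2 kcal/mol. Of the card's barriers eight in ten fill a range, and this one lies inside it. 0.4 kcal/mol too low: so the estimate came out, a miss smaller than the card's mean error of 1.8 kcal/mol. At the saddle point, in eight of ten of the card's reactions C5-N2 measures between 1.81 Å and 1.89 Å; the card's estimate is 1.84 Å, the calculated length 1.83 Å; in eight of ten of the card's reactions C5-O8 measures between 1.69 Å and 1.79 Å; the card's estimate is 1.70 Å, the calculated length 1.71 Å.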